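`Cl[C:2]1=[CH:6][CH:4]=[CH:3]C1.N#C/[CH:7]=[CH:5]/Cl`

Let us start with the bonds. Two new bonds must form, C2-C5 and C3-C7, and they tie the two molecules into one. On the board we have the diene `Cl[C:2]1=[CH:6][CH:4]=[CH:3]C1` and its partner `N#C/[CH:7]=[CH:5]/Cl`. In the five-membered carbocycle, C2 bears a chlorine and C3 is the other end of the four-carbon chain C2, C6, C4, C3. In the alkene, C5 bears a chlorine and C7 bears the cyano group.

As the new bonds are made, C2-C6 drops to a single bond, C4-C3 drops to a single bond, and C5-C7 drops to a single bond. Between them, C6-C4 rises to a double bond. What we draw at the end is the bicyclic product `N#C[C@@H:7]1[C@@H:3]2C[C@@:2](Cl)([CH:6]=[CH:4]2)[C@H:5]1Cl`. At the saddle point the reacting atoms form a ring of six, and the approach we are looking at is the exo one. The geometries were optimised at B3LYP-D3(BJ)/def2-SVP, the saddle point and the minima on both sides alike, and every other level is a single point on those structures.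

Now the questions we want on the board. How high is the barrier at the geometry's own level? What does each of the other levels do to that number, and by how much? What does each level make of the reaction energy?

Here we need a convention for the energies: what follows is electronic energy at B3LYP-D3(BJ)/def2-SVP in the gas phase wherever nothing else is named, with each barrier counted from the separated molecules.

We take the shifts one level at a time, keeping the name order. Set against B3LYP-D3(BJ)/def2-SVP, B3LYP-D3(BJ)/def2-TZVP//B3LYP-D3(BJ)/def2-SVP raises the barrier, counted from the separated molecules, by 3.9 kcal/mol, both in electronic energy in the gas phase. Next in line, set against B3LYP-D3(BJ)/def2-SVP, M06-2X/6-31G(d)//B3LYP-D3(BJ)/def2-SVP raises the barrier, counted from the separated molecules, by 1.8 kcal/mol, both in electronic energy in the gas phase. With the second basis set under that name, set against B3LYP-D3(BJ)/def2-SVP, M06-2X/def2-TZVP//B3LYP-D3(BJ)/def2-SVP raises the barrier, counted from the separated molecules, by 5.4 kcal/mol, both in electronic energy in the gas phase. Then the third family: set against B3LYP-D3(BJ)/def2-SVP, ωB97X-D/def2-SVP//B3LYP-D3(BJ)/def2-SVP raises the barrier, counted from the separated molecules, by 4.8 kcal/mol, both in electronic energy in the gas phase. And to finish the row, set against B3LYP-D3(BJ)/def2-SVP, ωB97X-D/def2-TZVP//B3LYP-D3(BJ)/def2-SVP raises the barrier, counted from the separated molecules, by 8.7 kcal/mol, both in electronic energy in the gas phase.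

With the shifts written down, we can fill in the barriers themselves in the same order: on the geometries optimised at B3LYP-D3(BJ)/def2-SVP, the saddle point's and those of the minima on both sides, the barrier in electronic energy above the separated molecules in the gas phase comes to 10.3 kcal/mol at B3LYP-D3(BJ)/def2-SVP, 14.2 kcal/mol at B3LYP-D3(BJ)/def2-TZVP, 12.1 kcal/mol at M06-2X/6-31G(d), 15.7 kcal/mol at M06-2X/def2-TZVP, 15.1 kcal/mol at ωB97X-D/def2-SVP and 19.0 kcal/mol at ωB97X-D/def2-TZVP.

The reaction energies get their own corner of the board. The geometry's own level yields a -28.1 kcal/mol reaction energy in electronic energy between the separate, relaxed molecules of the two sides at B3LYP-D3(BJ)/def2-SVP in the gas phase. Beside it we write a -21.9 kcal/mol reaction energy in electronic energy between the separate, relaxed molecules of the two sides at B3LYP-D3(BJ)/def2-TZVP//B3LYP-D3(BJ)/def2-SVP in the gas phase. The next line holds a -34.7 kcal/mol reaction energy in electronic energy between the separate, relaxed molecules of the two sides at M06-2X/6-31G(d)//B3LYP-D3(BJ)/def2-SVP in the gas phase, and under it comes a -28.4 kcal/mol reaction energy in electronic energy between the separate, relaxed molecules of the two sides at M06-2X/def2-TZVP//B3LYP-D3(BJ)/def2-SVP in the gas phase. For the third family the calculation has a -34.2 kcal/mol reaction energy in electronic energy between the separate, relaxed molecules of the two sides at ωB97X-D/def2-SVP//B3LYP-D3(BJ)/def2-SVP in the gas phase. The closing entry is a -28.4 kcal/mol reaction energy in electronic energy between the separate, relaxed molecules of the two sides at ωB97X-D/def2-TZVP//B3LYP-D3(BJ)/def2-SVP in the gas phase.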